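For the step `O=C[CH2:5][C:8]([N:6]=[CH2:7])=[CH2:4]>>O=C[CH2:5][CH2:4][C-:8]=[N+:6]=[CH2:7]`, how high is the barrier, where does it stand among the steps of its class, and what is to be allowed for on a next step of that class?

The reactant `[CH2:7]=[N:6][C:8](=[CH2:4])[CH2:5]C=O` is a neutral open chain, with no ring and no formal charge as drawn. Its centre is C8, which bears three groups: the methylene end C4 by a double bond, the nitrogen N6 by a single bond, and the methylene carbon C5 by a single bond. C5 carries two hydrogens and a formyl group, the one group beyond the labelled atoms. The single bond C8-N6 joins the two double bonds of the chain, C4 to C8 and N6 to C7. N6 bears no hydrogen, and C7 is a second methylene end.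

What is called its class here: steps of two public data sets, computed anew, whose bonds form, break and change in order between the same elements and in the same pattern as this one's.

In this step C5 passes from C8 to C4 and takes its formyl group along. The C4-C5 bond forms and the C8-C5 bond breaks. C4-C8 drops to a single bond, and C8-N6 rises to a double bond. At the saddle point C4, C5 and C8 form a three-membered ring, and the bonds to N6 lie outside it. No bond to hydrogen changes: C4, C5 and C7 each bear two hydrogens on both sides of the arrow. What is new in the product `[CH2:7]=[N+:6]=[C-:8][CH2:4][CH2:5]C=O` is the chain from the formyl group through C5 and C4 to C8. C8 now has two neighbours, C4 and N6, and a formal negative charge, while N6, double-bonded to both C8 and C7, has a formal positive charge.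

Barriers from the minimum at the reactant end of the path, in electronic energy, in the gas phase, on geometries optimised at B3LYP-D3(BJ)/def2-SVP.

The barrier of this step: 73.8 kcal/mol at B3LYP/def2-SVP; 74.2 kcal/mol at B3LYP-D3(BJ)/def2-SVP; the move, +0.4 kcal/mol.

Of its class 116 steps are computed alike: for them that move has a median of -0.1 kcal/mol, and eight of ten lie between -0.6 kcal/mol and +0.3 kcal/mol: this step lies over the upper end of that span.

A small median move, -0.1 kcal/mol: what counts on a next step of this class computed alike is the allowance, 0.5 kcal/mol around the barrier at B3LYP/def2-SVP with the median added: it held in eight of ten or more of these steps.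

For this step too the sum came within the allowance: 73.7 kcal/mol, 0.5 kcal/mol from its barrier at B3LYP-D3(BJ)/def2-SVP; the allowance is the longer of the span's two sides, so a step beyond the span's nearer end can still lie within the allowance; with nothing added the two barriers lie 0.4 kcal/mol apart; this step is itself among the 116 steps counted.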